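How do these two molecules turn into the ring on the right, and what does the calculation say about the way there?

Let us start with the drawing, and you can read a good deal off it yourself. The reaction as drawn is `FC(F)[C:4]#[N+:5][S-:7].FC(F)(F)[C:9]#[CH:8]>>FC(F)[c:4]1[n:5][s:7][cH:8][c:9]1C(F)(F)F`.

On the left stands a chain of three atoms, C4, N5 and S7. C4 carries a difluoromethyl group and is joined to N5 by a triple bond. N5 bears the formal positive charge, and S7, bound to N5, bears the formal negative charge. The second molecule is the alkyne: C9 carries a trifluoromethyl group, C8 carries a hydrogen, and a triple bond joins the two. The labels pair each end of the chain with one alkyne carbon, C4 with C9 and S7 with C8.

Now look at the right-hand side. The product holds a five-membered ring of three carbons, one nitrogen and one sulfur. The difluoromethyl group and the trifluoromethyl group stand on neighbouring ring atoms, C4 and C9, and the hydrogen sits on C8, next to S7. Two bonds form, C4-C9 and S7-C8. C4-N5 and C9-C8, drawn triple on the left, are ring bonds on the right.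

As drawn, from left to right, this step is a 1,3-dipolar cycloaddition of a nitrile sulfide to an alkyne.

That leaves what the drawing cannot tell you. Where along the path does the transition state lie? How high is the barrier? Do C4-C9 and S7-C8 change together, or one after the other? And how much energy separates the two ends of the path?

We need two conventions for the numbers. To begin with, unless something else is named, an energy here is an electronic energy at B3LYP-D3(BJ)/def2-SVP in the gas phase, and a barrier is counted from the complex of the two partners. And by bond order is meant the Wiberg bond order in the IAO basis.

Take the two pairs of atoms that are to be joined, and keep your eye on their distances and bond orders along the path.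

3% into the stretch of the path in which the bonds change, the electronic energy at B3LYP-D3(BJ)/def2-SVP in the gas phase stands at 5.7 kcal/mol above the complex of the two partners; C4-C9 is 2.67 Å long (bond order 0.06), S7-C8 is 2.92 Å long (0.10).

Next comes the top of the climb. The transition state lies at 23% of the stretch of the path in which the bonds change, and judged by how far the bond changes have come, the transition state is early.

How high is that top? The calculation finds an 8.3 kcal/mol barrier in electronic energy above the complex of the two partners at B3LYP-D3(BJ)/def2-SVP in the gas phase. Beside it stands a 10.3 kcal/mol barrier in electronic energy above the complex of the two partners at ωB97M-V/def2-TZVP//B3LYP-D3(BJ)/def2-SVP in the gas phase.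

Now for the two new bonds: do they change together, or one after the other? At the transition state, S7-C8 and C4-C9 are about equally far along.

Over the stretch as a whole, the mark to watch is the midpoint of each bond's change. C4-C9 is half changed at 48% of the stretch of the path in which the bonds change, and S7-C8 is half changed at 50% of that stretch.

How many stages does the path run in? The path runs in one stage.

Now go back to the same two pairs of atoms, this time beyond the transition state.

73% into the stretch of the path in which the bonds change, the electronic energy at B3LYP-D3(BJ)/def2-SVP in the gas phase stands at 39.0 kcal/mol below the complex of the two partners; C4-C9 is 1.62 Å long (bond order 1.00), S7-C8 is 2.19 Å long (0.92).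

The point at 73% of that stretch is not the path's end: its energy stands 45.7 kcal/mol above the minimum at the product end of the path. The step has a reaction energy of -84.7 kcal/mol in electronic energy between the minima at the two ends of the path at B3LYP-D3(BJ)/def2-SVP in the gas phase. This step's reaction energy is better taken from ωB97M-V/def2-TZVP, which on the same geometries gives -93.8 kcal/mol.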